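Question: for the cycloaddition `N#C[C:3]#[N+:4][O-:6].COC(=O)[C:8]1=[CH:2]CCC1=O>>COC(=O)[C@@:8]12C(=O)CC[C@@H:2]1[C:3](C#N)=[N:4][O:6]2`, follow the path from the reactant end to the product end and say where the transition state lies, how high it is, and in what order the two new bonds close.

At the reactant end nothing has changed yet, and the structures can simply be read. One partner is `N#C[C:3]#[N+:4][O-:6]`. Its carbon C3 carries a cyano group and is drawn with a triple bond to N4, which bears a formal positive charge; N4 is bonded to O6, which bears a formal negative charge. The other partner is `COC(=O)[C:8]1=[CH:2]CCC1=O`, a ring of five carbon atoms that holds a ketone. In it C8 carries the methyl ester group and stands next to the ketone carbon, and C8 is drawn with a double bond to C2, which carries a hydrogen.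

The product `COC(=O)[C@@:8]12C(=O)CC[C@@H:2]1[C:3](C#N)=[N:4][O:6]2` shows what has to happen. C3-C2 forms and O6-C8 forms. C3-N4 drops to a double bond, and C2-C8 drops to a single bond. The reacting atoms C2, C3, N4, O6 and C8 make up a ring of five atoms at the transition state, and there a carbonyl group conjugated with the reacting double bond is s-cis to that bond. In the product the new ring shares the atoms C2 and C8 with the carbon ring.

Three things are open. How do the two forming bonds stand at the start and at the end of the stretch in which the bonds change? Where on this stretch does the transition state come, and how high is it? Do the two new bonds close side by side or one after the other?

Two conventions are needed for what comes next. For the energies, the level is B3LYP-D3(BJ)/def2-SVP in the gas phase and the energies are given in electronic energy, unless something else is named; a barrier is counted from the complex of the two partners. For the bonds, the bond orders are of Wiberg's kind, in the IAO basis and the charges are IAO charges.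

Look at the two gaps between the partners, carbon to carbon and oxygen to carbon, at the start of the stretch: at 2% of the stretch of the path in which the bonds change the electronic energy at B3LYP-D3(BJ)/def2-SVP in the gas phase is 11.1 kcal/mol above the complex of the two partners, with C3-C2 at 2.48 Å (bond order 0.07), O6-C8 at 2.63 Å (0.04).

Where is the top of the path? In the calculation the transition state comes at 28% of the stretch of the path in which the bonds change. The height of that top comes out as a 16.9 kcal/mol barrier in electronic energy above the complex of the two partners at B3LYP-D3(BJ)/def2-SVP in the gas phase. On the same geometries the second method yields an 18.7 kcal/mol barrier in electronic energy above the complex of the two partners at ωB97M-V/def2-TZVP//B3LYP-D3(BJ)/def2-SVP in the gas phase.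

What about the sequence of the two closures? The bond orders followed through the stretch settle it: along the path O6-C8 lags behind C3-C2.

What remains to look at is the same pair of contacts at the product end, where the new ring of the product stands: at 98% of the stretch of the path in which the bonds change the electronic energy at B3LYP-D3(BJ)/def2-SVP in the gas phase is 19.4 kcal/mol below the complex of the two partners, with C3-C2 at 1.52 Å (bond order 0.96), O6-C8 at 1.60 Å (0.81).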